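`O=[N+]([O-])c1ccc([CH:2]=[O+:3][BH3-:9])cc1`

Which bonds have to be made and broken, you ask, among C2, H9 and B9? Read them off the drawn reaction: `O=[N+]([O-])c1ccc([CH:2]=[O+:3][BH3-:9])cc1>>O=[N+]([O-])c1ccc([CH2:2][O:3][BH2:9])cc1`. As drawn, from left to right, this step is a hydride shift from boron to carbon in the Lewis adduct of a borane and a carbonyl compound.

What do you have on the left? That is para-nitrobenzaldehyde with its carbonyl oxygen, O3, bound to the boron of a borane, B9. Look at the formal charges there: plus on O3, minus on B9. C2 carries one hydrogen and the aryl ring, and its double bond goes to O3. B9 carries three hydrogens, and one of them is named H9. And on the right? You find a para-nitrobenzyl group whose oxygen, O3, is bound to B9, with no formal charge on either atom. Which bond is new there? H9-C2 forms, and C2 now carries two hydrogens. Which bond is gone? B9-H9 breaks, and B9 is left with two hydrogens and O3. What becomes of the carbon-oxygen link? C2-O3 drops to a single bond. Now count the partners at each reacting atom: C2 has three on the left and four on the right, while B9 has four on the left and three on the right.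

The energies are electronic, in the gas phase; only the level of the energy changes: the geometries are those of B3LYP-D3(BJ)/def2-SVP; by reaction energy is meant the difference between the reactant and the product, each at its lowest located minimum. This step's reaction energy is -39.8 kcal/mol at M06-2X/def2-TZVP and -37.6 kcal/mol at ωB97M-V/def2-TZVP, a shift of +2.2 kcal/mol. For this class (253 counted steps), the same change of level shifts the reaction energy by +2.2 kcal/mol in the median, by +1.8 kcal/mol to +2.6 kcal/mol in eight of ten; this step, one of those counted, lies inside that span. Given a further step of the class, the class's rule gives its reaction energy at ωB97M-V/def2-TZVP as the one at M06-2X/def2-TZVP plus 2.2 kcal/mol, allowing 0.4 kcal/mol (how far the span above reaches from its median); the margin tells how well the one level can stand in for the other in this class, not how accurate either is. On this step -39.8 kcal/mol plus 2.2 kcal/mol gives -37.6 kcal/mol, which is the value computed at ωB97M-V/def2-TZVP to the tenth.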